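`C[n:9]1[n:7][n:4][c:5](-c2ccc(Br)o2)[n:8]1`

Look at the drawing first. You have a five-membered ring of four nitrogens and one carbon. N9 carries a methyl group and C5 carries a bromofuran ring, while N7, N4 and N8 carry no group at all. N8 sits between the two substituted atoms. What happens to this ring? Here is the step: `C[n:9]1[n:7][n:4][c:5](-c2ccc(Br)o2)[n:8]1>>C[N-:9][N+:8]#[C:5]c1ccc(Br)o1.[N:7]#[N:4]`.

The step drawn here, read from left to right, is a loss of dinitrogen from a 2,5-disubstituted tetrazole to a nitrile imine.

Read it bond by bond. C5-N4 breaks, and N9-N7 breaks. N7 and N4 leave as one small molecule. The other fragment keeps the methyl group and the bromofuran ring, and it is drawn with a formal minus on N9 and a formal plus on N8.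

What would you expect from these structures alone? The forecaster reasoned that the ring must give up its stabilisation before the triple bond of dinitrogen is built. It reasoned that the stabilisation of the nitrile imine would arrive only late along the path. The forecaster expected the bromofuran ring and the methyl group to shave some of the climb away. And the balance of the two sides? The forecaster reasoned that the lost ring and its two bonds would stand against the strong triple bond gained. It expected that balance to be uphill. It also expected conjugation with the bromofuran ring to temper the cost.

Time to fix the convention: barriers are counted from the reactant at its lowest located minimum; unless something else is named they are given in electronic energy, in the gas phase, at ωB97M-V/def2-TZVP//B3LYP-D3(BJ)/def2-SVP.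

How high is the saddle point? The calculation gives a barrier in electronic energy above the reactant at its lowest located minimum at ωB97M-V/def2-TZVP//B3LYP-D3(BJ)/def2-SVP in the gas phase that comes to 51.5 kcal/mol.

The blind forecast of 41.0 kcal/mol for the barrier in electronic energy above the reactant at its lowest located minimum at ωB97M-V/def2-TZVP//B3LYP-D3(BJ)/def2-SVP in the gas phase lies 10.5 kcal/mol under the calculated value.

What does zero-point energy do to the count? The climb comes out as a barrier in electronic energy with zero-point energy above the reactant at its lowest located minimum at ωB97M-V/def2-TZVP//B3LYP-D3(BJ)/def2-SVP in the gas phase that comes to 47.8 kcal/mol. And enthalpy? Going from electronic energy to enthalpy at B3LYP-D3(BJ)/def2-SVP in the gas phase lowers the barrier, counted from the reactant at its lowest located minimum, by 3.1 kcal/mol.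

The free energy of activation is the difference in free energy between the saddle point and the starting minimum, the quantity that enters a rate constant. For this step you read a barrier in free energy (harmonic, 1 atm) above the reactant at its lowest located minimum at ωB97M-V/def2-TZVP//B3LYP-D3(BJ)/def2-SVP in the gas phase that comes to 46.8 kcal/mol. Treat the low modes after Grimme, and you read a barrier in free energy (low modes after Grimme, 1 atm) above the reactant at its lowest located minimum at ωB97M-V/def2-TZVP//B3LYP-D3(BJ)/def2-SVP in the gas phase that comes to 47.0 kcal/mol. What about the standard state? The harmonic treatment gives a barrier in free energy (harmonic, 1 M) above the reactant at its lowest located minimum at ωB97M-V/def2-TZVP//B3LYP-D3(BJ)/def2-SVP in the gas phase that comes to 46.8 kcal/mol. The treatment after Grimme gives a barrier in free energy (low modes after Grimme, 1 M) above the reactant at its lowest located minimum at ωB97M-V/def2-TZVP//B3LYP-D3(BJ)/def2-SVP in the gas phase that comes to 47.0 kcal/mol.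

Where does the count start? The minimum at the reactant end of the path is a starting point of its own, and from it you find a barrier in electronic energy above the minimum at the reactant end of the path at ωB97M-V/def2-TZVP//B3LYP-D3(BJ)/def2-SVP in the gas phase that comes to 51.5 kcal/mol.

Where does the step lead? The path ends with a reaction energy in electronic energy between the minima at the two ends of the path at ωB97M-V/def2-TZVP//B3LYP-D3(BJ)/def2-SVP in the gas phase that comes to 23.5 kcal/mol. A second level gives a reaction energy in electronic energy between the minima at the two ends of the path at B3LYP-D3(BJ)/def2-SVP in the gas phase that comes to 21.2 kcal/mol. Separation brings a reaction energy in electronic energy between the separate, relaxed molecules of the two sides at ωB97M-V/def2-TZVP//B3LYP-D3(BJ)/def2-SVP in the gas phase that comes to 24.9 kcal/mol. On that balance, the blind forecast of 15.0 kcal/mol for the reaction energy in electronic energy between the separate, relaxed molecules of the two sides at ωB97M-V/def2-TZVP//B3LYP-D3(BJ)/def2-SVP in the gas phase lies 9.9 kcal/mol under the calculated value.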